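`O=[C:1]=[CH:8]Cl.COc1ccccc1[CH:7]=[O:4]>>COc1ccccc1[C@H:7]1[C@@H:8](Cl)[C:1](=O)[O:4]1`

`O=[C:1]=[CH:8]Br.COc1ccccc1[CH:7]=[O:4]>>COc1ccccc1[C@H:7]1[C@@H:8](Br)[C:1](=O)[O:4]1`

The pair shown is made of two reactions of a single class: from left to right as drawn, a [2+2] cycloaddition of a ketene with a carbonyl compound to a beta-lactone each time.

The single change between the two structures is the halogen on C8: chlorine in the chloro member, bromine in the bromo member. The left-hand side of the chloro member holds chloroketene, in which C8 carries chlorine and one hydrogen and is double-bonded to C1, and ortho-methoxybenzaldehyde, whose aldehyde carbon C7 is double-bonded to O4. The left-hand side of the bromo member holds bromoketene in the place of chloroketene, beside the same aldehyde. The right-hand side of each member is one molecule, a beta-lactone with a four-membered ring that runs through C7, C8, C1 and O4. That ring contains two bonds absent from the left-hand side: C8-C7 forms and C1-O4 forms. Two double bonds of the left-hand side are gone: C8-C1 drops to a single bond, and C7-O4 drops to a single bond. The halogen therefore sits on one of the atoms whose bonds change, on both sides of each reaction: on the ketene carbon C8 at the left, and on the ring carbon C8 between C7 and C1 at the right.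

The structures of reactants and products were optimised once, at B3LYP-D3(BJ)/def2-SVP, and both levels use them; a difference of 1.0 kcal/mol or less is too close to call; above that, the lower reaction energy is the more negative or less positive one; the four reaction energies are electronic energies, computed for the gas phase; both reaction energies are defined alike: the difference between the separate, relaxed molecules of the two sides, with the left-hand side subtracted.

At B3LYP-D3(BJ)/def2-SVP, -35.2 kcal/mol is computed as the reaction energy of the chloro member, -33.6 kcal/mol as that of the bromo member, so that the chloro member lies 1.6 kcal/mol lower.

The chloro member's reaction energy at B3LYP-D3(BJ)/def2-TZVP amounts to -29.4 kcal/mol, the bromo member's to -28.4 kcal/mol; neither is named as the lower, since 1.0 kcal/mol is too close to call.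

On paper, the bromo member's reaction forwards and the chloro member's backwards add up to an exchange, whose energy is the bromo member's reaction energy less the chloro member's.

The shifts from B3LYP-D3(BJ)/def2-SVP to B3LYP-D3(BJ)/def2-TZVP are +5.8 kcal/mol (the chloro member) and +5.2 kcal/mol (the bromo member); that takes the difference from +1.6 kcal/mol to +1.0 kcal/mol: a change of 0.6 kcal/mol.

From 357 reactions of this class 461 pairs were formed and counted: one reaction energy shifts by 6.2 kcal/mol and a pair's difference by 0.4 kcal/mol (median sizes); in eight pairs out of ten the difference changes by 1.1 kcal/mol at most; a lower member is named at B3LYP-D3(BJ)/def2-SVP in 393 pairs; at B3LYP-D3(BJ)/def2-TZVP that member stays lower in 382, gives way in none, and the call is too close in 11; that count includes this pair.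

If a further pair from the class is to be judged, take the difference at B3LYP-D3(BJ)/def2-TZVP to be its value at B3LYP-D3(BJ)/def2-SVP: within 1.1 kcal/mol of that value eight times out of ten; of the 393 ranked pairs the ranking survives in 382; the 0.4 kcal/mol of a difference compares with 6.2 kcal/mol for a reaction energy on its own: at least double; what is measured is the change of level, not the error of either level.

Held against that rule, this pair's difference changes by 0.6 kcal/mol, within the rule's 1.1 kcal/mol; the ranking that can be given at B3LYP-D3(BJ)/def2-SVP, with the chloro member lower, is too close to call at B3LYP-D3(BJ)/def2-TZVP.

How often such an estimate holds was counted on some computed cases of the class; for further cases it may hold less often.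

With the geometries unchanged, a better level, ωB97M-V/def2-TZVP, gives reaction energies of -37.0 kcal/mol for the chloro member and -35.6 kcal/mol for the bromo member.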